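How high is the barrier for moving this silyl group, and which number counts as "the barrier"?

Let us go through it slowly, starting with the drawing: `FC(F)/[N:2]=[CH:1]/[CH:7]=[CH:8]\[O:4][SiH3:5]>>FC(F)[N:2](/[CH:1]=[CH:7]\[CH:8]=[O:4])[SiH3:5]`. On the left, N2 carries the difluoromethyl group and a double bond to C1. O4 carries the silyl group and is attached to C8, and C7 links C1 to C8. On the right, Si5 stands on N2 beside the difluoromethyl group, and O4 is doubly bonded to C8. The N2-Si5 bond forms and the O4-Si5 bond breaks. C8-O4 and C1-C7 each rise to a double bond, while N2-C1 and C7-C8 each drop to a single bond.

The step drawn here, read from left to right, is a 1,5-shift of a silyl group from oxygen to nitrogen.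

From the structures alone, what might one predict? The forecaster reasoned that the silicon-oxygen bond is stronger than the silicon-nitrogen bond, and that this exchange should oppose the reaction. It expected the carbonyl formed to be much stronger than the imine lost. It reasoned that the difluoromethyl group would weaken N2 as a donor and would destabilize the product somewhat. The forecaster concluded that the step should still end downhill. The forecaster pictured silicon bridging O4 and N2 in a pentacoordinate-like arrangement. It expected the weakened nitrogen to push the barrier up somewhat.

Now for numbers, and first the convention: barriers are counted from the reactant at its lowest located minimum; unless something else is named they are given in electronic energy, in the gas phase, at ωB97M-V/def2-TZVP//B3LYP-D3(BJ)/def2-SVP. The calculation gives a 3.6 kcal/mol barrier in electronic energy above the reactant at its lowest located minimum at ωB97M-V/def2-TZVP//B3LYP-D3(BJ)/def2-SVP in the gas phase.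

The blind forecast of 24.0 kcal/mol for the barrier in electronic energy above the reactant at its lowest located minimum at ωB97M-V/def2-TZVP//B3LYP-D3(BJ)/def2-SVP in the gas phase was 20.4 kcal/mol too high.

That is the bare electronic energy, so let us walk through the other kinds. Zero-point energy is the vibrational energy that a molecule keeps even at absolute zero. Including it, the saddle point stands at a 3.6 kcal/mol barrier in electronic energy with zero-point energy above the reactant at its lowest located minimum at ωB97M-V/def2-TZVP//B3LYP-D3(BJ)/def2-SVP in the gas phase. Going from electronic energy to electronic energy with zero-point energy at B3LYP-D3(BJ)/def2-SVP in the gas phase moves the barrier, counted from the reactant at its lowest located minimum, by 0.0 kcal/mol, which counts as about the same.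

Enthalpy comes to a 3.0 kcal/mol barrier in enthalpy above the reactant at its lowest located minimum at ωB97M-V/def2-TZVP//B3LYP-D3(BJ)/def2-SVP in the gas phase. Going from electronic energy to enthalpy at B3LYP-D3(BJ)/def2-SVP in the gas phase moves the barrier, counted from the reactant at its lowest located minimum, by 0.6 kcal/mol, which counts as about the same.

Next in line is free energy, with a 4.3 kcal/mol barrier in free energy (harmonic, 1 atm) above the reactant at its lowest located minimum at ωB97M-V/def2-TZVP//B3LYP-D3(BJ)/def2-SVP in the gas phase. Going from electronic energy to free energy (harmonic, 1 atm) at B3LYP-D3(BJ)/def2-SVP in the gas phase moves the barrier, counted from the reactant at its lowest located minimum, by 0.7 kcal/mol, which counts as about the same. Treating the low modes after Grimme gives a 4.2 kcal/mol barrier in free energy (low modes after Grimme, 1 atm) above the reactant at its lowest located minimum at ωB97M-V/def2-TZVP//B3LYP-D3(BJ)/def2-SVP in the gas phase. Switching the standard state brings a 4.3 kcal/mol barrier in free energy (harmonic, 1 M) above the reactant at its lowest located minimum at ωB97M-V/def2-TZVP//B3LYP-D3(BJ)/def2-SVP in the gas phase and a 4.2 kcal/mol barrier in free energy (low modes after Grimme, 1 M) above the reactant at its lowest located minimum at ωB97M-V/def2-TZVP//B3LYP-D3(BJ)/def2-SVP in the gas phase.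

Where does the count start? The drawing has one reactant, so there are no two partners to keep apart. The minimum at the reactant end of the path is a starting point of its own, and from it we read a 3.6 kcal/mol barrier in electronic energy above the minimum at the reactant end of the path at ωB97M-V/def2-TZVP//B3LYP-D3(BJ)/def2-SVP in the gas phase.

Finally, where does the step lead?

The path ends with a -1.6 kcal/mol reaction energy in electronic energy between the minima at the two ends of the path at ωB97M-V/def2-TZVP//B3LYP-D3(BJ)/def2-SVP in the gas phase.

The two sides show a -1.6 kcal/mol reaction energy in electronic energy between the separate, relaxed molecules of the two sides at ωB97M-V/def2-TZVP//B3LYP-D3(BJ)/def2-SVP in the gas phase.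

The step also has a -1.3 kcal/mol reaction energy in electronic energy between the minima at the two ends of the path at B3LYP-D3(BJ)/def2-SVP in the gas phase.

The blind forecast of -7.0 kcal/mol for the reaction energy in electronic energy between the separate, relaxed molecules of the two sides at ωB97M-V/def2-TZVP//B3LYP-D3(BJ)/def2-SVP in the gas phase was 5.4 kcal/mol too low.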